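`O[CH:7]1[O:1][CH2:8][CH2:2]1`

Which bonds among C7, O1, C8 and C2 have to be made and broken in the step `O[CH:7]1[O:1][CH2:8][CH2:2]1>>O[CH:7]=[O:1].[CH2:8]=[CH2:2]`, and what stands at each of these atoms?

In this step a carbon-carbon bond breaks, a carbon-oxygen bond breaks, a carbon-carbon single bond becomes a double bond and a carbon-oxygen single bond becomes a double bond; the steps of its class, steps that start from one molecule, taken from two public data sets and computed anew, all share this pattern of bonds between the same elements. Of a structure only the changing bonds, and which of them have an atom in common, decide on membership; 9 non-hydrogen atoms is the largest member's size.

C7-C2 and C8-O1 are the two bonds to be broken, and they share no atom; no bond forms between atoms that are apart in the reactant. The reactant `O[CH:7]1[CH2:2][CH2:8][O:1]1` is a single four-membered ring of three carbons and one oxygen, running C7, O1, C8, C2 and back to C7. C7 bears a hydroxyl group and one hydrogen, and O1 carries nothing beyond its two ring bonds. C8 and C2 are methylene carbons, each with two hydrogens. At the saddle point these reacting atoms form a ring of four atoms. The two other ring bonds each rise to a double bond, and the one molecule becomes two. C8-C2 is the double bond of `C=C`, ethene. C7-O1 is the double bond of `[O:1]=[CH:7]O`, formic acid, in which C7 now bears O1 as its carbonyl oxygen, along with the hydroxyl group and the hydrogen.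

Measured from the minimum at the reactant end of the path, the two barriers share one level, B3LYP-D3(BJ)/def2-SVP in the gas phase, which also gave geometries and harmonic frequencies; in this class one molecule passes through the saddle point. Zero-point energy is what a molecule's vibrations keep at absolute zero; a barrier takes in its change from starting point to saddle point. In electronic energy the barrier is 51.2 kcal/mol, with zero-point energy 48.2 kcal/mol: this step's correction comes to -3.0 kcal/mol. 90 steps counted for the class: a median correction of -3.1 kcal/mol, four in five between -4.0 kcal/mol and -2.4 kcal/mol; this step's correction lies inside that range. An estimate for a further step of the class: its electronic barrier with 3.1 kcal/mol taken off, give or take 0.9 kcal/mol; at least four counted steps in five bear that out. For this step the median correction gives 48.1 kcal/mol, the computed barrier 48.2 kcal/mol: a gap of 0.1 kcal/mol, inside the margin.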